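`O=S(=O)(c1ccccc1)[CH:2]=[N+:9]=[N-:4].N#C[C:8]#[C:3]C#N`

How far along its path does the saddle point of this step lie, and where does that place it among steps of its kind?

Let us begin with the ring of atoms in which the bonds change: C2, N9, N4, C3 and C8, the ring of five atoms that the reacting atoms form at the saddle point of `O=S(=O)(c1ccccc1)[CH:2]=[N+:9]=[N-:4].N#C[C:8]#[C:3]C#N>>N#C[C:8]1=[C:3](C#N)[N:4]=[N:9][C@H:2]1S(=O)(=O)c1ccccc1`. The step drawn here, read from left to right, is a 1,3-dipolar cycloaddition of a diazo compound to an alkyne.

Now take the two molecules one at a time. The diazo compound is `[N-:4]=[N+:9]=[CH:2]S(=O)(=O)c1ccccc1`. Its chain of reacting atoms runs C2, N9, N4: C2 is double-bonded to N9, N9 is double-bonded to N4, and as drawn N9 carries a positive formal charge and N4 a negative one. C2, the carbon end of that chain, bears one hydrogen and a phenylsulfonyl group, attached through sulfur. That sulfur also carries two doubly bonded oxygens and a phenyl ring.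

The alkyne is `N#C[C:8]#[C:3]C#N`. Its two reacting atoms are C8 and C3, joined by a triple bond, and each of them bears a cyano group.

Which atoms meet? The product answers that from its drawing: `N#C[C:3]1=[C:8](C#N)[C@H:2](S(=O)(=O)c2ccccc2)[N:9]=[N:4]1`. Read around its ring and you pass C2, C8, C3, N4 and N9 and come back to C2, a five-membered ring. Two bonds form. C2-C8 joins the carbon end of the diazo chain to one alkyne carbon, and N4-C3 joins the terminal nitrogen to the other alkyne carbon. No atom leaves either molecule. C2-N9 drops to a single bond, and C8-C3 drops from a triple to a double bond. N4 and N9 are drawn doubly bonded on both sides of the arrow, and the product carries no formal charges.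

C2 keeps its hydrogen and its sulfonyl group, and its four neighbours are drawn with a defined configuration. At the reacting atoms, then, the step bears a hydrogen and a sulfonyl group on C2, one cyano group on C8, one cyano group on C3, and no substituent on N9 or N4.

Counted from the complex of the two partners, the energies are electronic, at B3LYP-D3(BJ)/def2-SVP in the gas phase; how far a bond has come is measured by the share made of its change in Wiberg bond order from end to end of the path. 16.2 kcal/mol up to the saddle point, -43.1 kcal/mol from end to end of the path. The saddle point in numbers: C2-C8 2.17 Å (bond order 0.34) and N4-C3 2.39 Å (bond order 0.22). 26%: so far, on the mean, the two forming bonds have come at the saddle point; over 277 steps of the class, computed alike, the median is 26%, and the middle eight tenths run from 23% to 29%: this step lies inside that span. Up to a reaction energy of -44.4 kcal/mol, their median, these steps make up the more downhill half, with saddle points at a median of 25%; the other half at 28%: in this class the bonds have come less far at the saddle points of the more downhill steps; this step is of the less downhill half. Its class beside two others computed alike, in the order of their median reaction energies; each gives that median and the median of how far the bonds have come at the saddle points: this step's own class, 277 steps: -44.4 kcal/mol, 26%; 153 steps of the kind a hetero-Diels-Alder reaction of a heterodiene with an alkene: -28.7 kcal/mol, 36%; 60 steps of the kind a loss of carbon dioxide from a 4-alkylidene beta-lactone to an allene: -3.3 kcal/mol, 61%. Eight of ten or more of the steps of this step's class keep within 3 points of its median; allow for as much on a next step of the class; less far the more downhill that next step is.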